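`[CH:8]#[N+:9][S-:2].C[C:4](c1cccnc1)=[CH2:5]>>C[C@:4]1(c2cccnc2)[S:2][N:9]=[CH:8][CH2:5]1`

`FC(F)(F)[C:8]#[N+:9][S-:2].C[C:4](c1cccnc1)=[CH2:5]>>C[C@@:4]1(c2cccnc2)[S:2][N:9]=[C:8](C(F)(F)F)[CH2:5]1`

As drawn, from left to right, either reaction is a 1,3-dipolar cycloaddition of a nitrile sulfide to an alkene.

The single change between the two structures is the group on C8: the hydrogen member carries a hydrogen atom there, and the trifluoromethyl member carries a trifluoromethyl group, bonded to C8 through its carbon. The alkene partner is the same molecule in both. In each nitrile sulfide, C8 is triply bonded to N9 and N9 is singly bonded to S2; N9 bears the formal positive charge and S2 the formal negative charge. The alkene has a double bond between C4 and C5. C5 is a terminal methylene carbon, and C4 carries a methyl group and a pyridine ring, attached through a ring carbon meta to the ring nitrogen. In both reactions two bonds form: C8-C5 joins the carbon end of the dipole to the methylene end of the alkene, and S2-C4 joins the sulfur end to the substituted alkene carbon. No bond breaks as drawn. C5-C4 drops to a single bond, and C8-N9 is drawn as a double bond in the product. The varied group stands directly on C8, an atom that gains a bond in the reaction. Each product is a dihydroisothiazole, with a five-membered ring of one sulfur, one nitrogen and three carbons. The ring runs from S2 to N9, C8, C5 and C4 and closes back to S2; N9 and C8 are doubly bonded, C5 is a ring methylene, and C4 holds the methyl group and the pyridine ring.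

Every barrier below is an electronic energy in the gas phase; two barriers that lie 1.0 kcal/mol or less apart count as too close to call; the geometries come from B3LYP-D3(BJ)/def2-SVP for both levels; both members' barriers are counted from the separated molecules. At M06-2X/def2-TZVP, the hydrogen member has a barrier of 9.6 kcal/mol and the trifluoromethyl member one of 4.7 kcal/mol; the trifluoromethyl member's is the lower by 4.9 kcal/mol. At ωB97M-V/def2-TZVP one finds a barrier of 9.2 kcal/mol for the hydrogen member and of 4.4 kcal/mol for the trifluoromethyl member; the trifluoromethyl member's is the lower by 4.8 kcal/mol. The change from M06-2X/def2-TZVP to ωB97M-V/def2-TZVP moves the hydrogen member's barrier by -0.4 kcal/mol and the trifluoromethyl member's by -0.3 kcal/mol; with its sign, as the trifluoromethyl member's barrier less the hydrogen member's, the gap reads -4.9 kcal/mol and then -4.8 kcal/mol: a move of 0.1 kcal/mol. Taking the counted pairs of the class together, 1,039 pairs of 586 reactions, a barrier's move has a median size of 1.3 kcal/mol, a gap's move one of 0.3 kcal/mol, and eight of ten gaps move by no more than 0.5 kcal/mol; where the gap is called at M06-2X/def2-TZVP, in 696 pairs, the order holds at ωB97M-V/def2-TZVP in 641, turns in none and is too close to call in 55; the count holds this pair too. As for a further pair of this class, the gap at ωB97M-V/def2-TZVP is usually found within 0.5 kcal/mol of the gap at M06-2X/def2-TZVP; the barriers themselves move at least twice as far: 1.3 kcal/mol in the median against 0.3 kcal/mol; these numbers are on the change of level alone, not on how true either level is. This pair's own move of the gap, 0.1 kcal/mol, lies within the 0.5 kcal/mol of eight in ten; the pair's order holds: the trifluoromethyl member has the lower barrier at M06-2X/def2-TZVP and at ωB97M-V/def2-TZVP.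

How often such an estimate holds was counted on some computed cases of the class; for further cases it may hold less often.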